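`C[N:6](C)CC1CCC1.N#C[CH2:5][Br:8]`

I begin with the groups. N6 carries two methyl groups and a cyclobutylmethyl group. That makes three carbon substituents on N6, and the ring in that arm has four atoms. C5 is a methylene carbon. It carries a cyano group and Br8.

Now I write the reaction down as drawn: `C[N:6](C)CC1CCC1.N#C[CH2:5][Br:8]>>C[N+:6](C)(CC1CCC1)[CH2:5]C#N.[Br-:8]`. I compare the two sides. N6 has three carbon neighbours on the left and four on the right, with a positive charge. Br8 stands alone on the right as an anion. So I commit to two changes: N6-C5 forms and C5-Br8 breaks. The step drawn here, read from left to right, is a Menshutkin reaction (an amine with an alkyl halide).

What should the structures promise? The forecaster reasoned that the cyano group would make C5 more electrophilic. It expected bromide to be a good leaving group. It expected the barrier to be lower than for a bromide lacking the cyano group. The forecaster reasoned that the new bond would begin while C5-Br8 was still intact. It expected N6-C5 to run ahead of C5-Br8. The forecaster reasoned that strongly solvated ions on the right should make the transition state central. It expected one stage, a single transition state with no intermediate.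

Now I walk the path from the reactant end. What follows is electronic energy at B3LYP-D3(BJ)/ma-def2-SVP (with p functions on hydrogen) in a conductor-like polarizable continuum model of acetonitrile wherever nothing else is named, with each barrier counted from the complex of the two partners; the geometries were optimised in that medium too. Bond orders are Wiberg bond orders in the IAO basis. The two bonds to watch are N6-C5 and C5-Br8. 4% into the stretch of the path in which the bonds change, the electronic energy at B3LYP-D3(BJ)/ma-def2-SVP (with p functions on hydrogen) in a conductor-like polarizable continuum model of acetonitrile stands at 2.0 kcal/mol above the complex of the two partners; N6-C5 is 2.58 Å long (bond order 0.07), C5-Br8 is 2.08 Å long (0.85).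

Where does the transition state lie? The transition state lies at 37% of the stretch of the path in which the bonds change. The blind forecast that the transition state would be central does not hold: the two forming and breaking bonds have made 36% of their change in bond order at the transition state, on average: by that measure (under 40% early, over 60% late) it is early; where it lies on the way, in per cent of the stretch, is another measure.

How high is the climb to it? The calculation gives a 13.2 kcal/mol barrier in electronic energy above the complex of the two partners at ωB97M-V/def2-TZVP//B3LYP-D3(BJ)/ma-def2-SVP (with p functions on hydrogen) in a conductor-like polarizable continuum model of acetonitrile. The path itself has a 6.6 kcal/mol barrier in electronic energy above the complex of the two partners at B3LYP-D3(BJ)/ma-def2-SVP (with p functions on hydrogen) in a conductor-like polarizable continuum model of acetonitrile. The blind forecast of 22.0 kcal/mol for the barrier in electronic energy above the complex of the two partners at B3LYP-D3(BJ)/ma-def2-SVP (with p functions on hydrogen) in a conductor-like polarizable continuum model of acetonitrile was 15.4 kcal/mol too high.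

Now the sequence. The blind forecast that N6-C5 would change before C5-Br8 along the path stays open: the calculation does not settle it. As for the shape of the path, the forecast that the path would run in one stage holds: the path has a single stage.

On the far side of the transition state I return to N6-C5 and C5-Br8. 77% into the stretch of the path in which the bonds change, the electronic energy at B3LYP-D3(BJ)/ma-def2-SVP (with p functions on hydrogen) in a conductor-like polarizable continuum model of acetonitrile stands at 5.5 kcal/mol below the complex of the two partners; N6-C5 is 1.85 Å long (bond order 0.70), C5-Br8 is 2.73 Å long (0.14). The point at 77% of that stretch is not the path's end: its energy stands 21.5 kcal/mol above the minimum at the product end of the path. The step carries a reaction energy of -27.0 kcal/mol in electronic energy between the minima at the two ends of the path at B3LYP-D3(BJ)/ma-def2-SVP (with p functions on hydrogen) in a conductor-like polarizable continuum model of acetonitrile.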